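Five atoms make up the ring in which the bonds change, as the reaction `CC[N+:8](=[CH2:1])[O-:6].c1cc(C[C:2]#[CH:4])co1>>CC[N:8]1[CH2:1][C:2](Cc2ccoc2)=[CH:4][O:6]1` draws them: C1, N8 and O6 of the nitrone, C2 and C4 of the alkyne. The nitrone is a chain of three atoms with formal charges. C1 is a methylene end doubly bonded to N8, N8 carries a positive formal charge and an ethyl group, and O6 is singly bonded to N8 and carries a negative formal charge. The alkyne is terminal: C4 bears a hydrogen, and C2 bears a methylene group that links it to a furan ring, at a ring carbon one atom removed from the ring oxygen. Two bonds form: C1-C2 joins the methylene end of the nitrone to the substituted alkyne carbon, and O6-C4 joins the oxygen to the terminal alkyne carbon. In the same step C1-N8 drops to a single bond and C2-C4 drops to a double bond. The product has a new ring of five atoms, neutral at N8 and O6, in which C1 is a saturated ring methylene group and C2 and C4 are the two alkene carbons, C2 bearing the furan-linked methylene group and C4 its hydrogen.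

A card (the numbers of one class's reactions, counted together) of this reaction's class rests on 39 reactions that we have computed ourselves; each is, as drawn, a 1,3-dipolar cycloaddition of a nitrone to an alkyne; these reactions all pair a nitrone with a terminal alkyne; where a reaction has more than one path, the card counts the one that bonds the substituted carbon of the alkyne to the carbon end of the dipole. The level is ωB97M-V/def2-TZVP//B3LYP-D3(BJ)/def2-SVP in the gas phase, the energies are electronic, and a barrier counts from the separated molecules. From 9.1 kcal/mol to 13.7 kcal/mol run the middle eight tenths of the card's barriers; the median of all is 11.8 kcal/mol. With each member left out in turn, the median of the others misses its barrier by 1.8 kcal/mol on the mean and comes within two kcal/mol for 62% of them. For this reaction, left out of the count, the card says 11.6 kcal/mol. Computed for this reaction itself, the barrier is 13.7 kcal/mol. Among the card's barriers this one lies at the upper edge of the span that holds eight of ten, within 0.1 kcal/mol of that end. Estimate and calculation lie 2.1 kcal/mol apart, the estimate too low; on the mean the card errs by 1.8 kcal/mol, so this miss is about as large. At the saddle point, in eight of ten of the card's reactions C1-C2 measures between 2.16 Å and 2.26 Å; the card's estimate is 2.23 Å, the calculated length 2.15 Å; in eight of ten of the card's reactions O6-C4 measures between 1.98 Å and 2.12 Å; the card's estimate is 2.07 Å, the calculated length 2.11 Å.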